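`C/[N:1]=[C:9](\C)[O:6][c:3]1ccccc1>>C[N:1]([C:9](C)=[O:6])[c:3]1ccccc1`

`COC(=O)c1cc[c:3]([O:6]/[C:9](C)=[N:1]/C)cc1>>COC(=O)c1cc[c:3]([N:1](C)[C:9](C)=[O:6])cc1`

As drawn, from left to right, either reaction is a Chapman rearrangement.

The reacting core is the same in the hydrogen member and the methoxycarbonyl member: a central carbon, C9, carries a methyl group, is double-bonded to the nitrogen N1 and is single-bonded to the oxygen O6. N1 has a methyl group of its own, and O6 links C9 to the benzene ring at the ring carbon C3. Each starting material is an aryl imidate, an ester-like compound with a nitrogen in place of the carbonyl oxygen.

In both reactions the ring changes partner at C3. The C3-N1 bond forms and the C3-O6 bond breaks. O6-C9 rises to a double bond, and C9-N1 drops to a single bond. The two methyl groups stay on C9 and N1.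

Each product is an amide. Its nitrogen, N1, carries three carbon groups: the methyl group, the ring through C3 and the acetyl group through C9, with O6 as the carbonyl oxygen.

The one change lies at the ring carbon opposite C3. The hydrogen member has a hydrogen there, on a plain phenyl ring. The methoxycarbonyl member has its ester group there, joined through the carbonyl carbon, para to C3. It sits on no reacting atom and on no neighbour of one. That places the group further off from the reacting atoms, and it appears unchanged in the product.

The two barriers have the same kind of zero: the reactant at its lowest located minimum; no lower barrier is named where the two lie within 1.0 kcal/mol; each structure is the one optimised at B3LYP-D3(BJ)/def2-SVP, whatever the level of its energy; the barriers are given in electronic energy, in the gas phase.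

At M06-2X/def2-TZVP, the hydrogen member has a barrier of 44.1 kcal/mol and the methoxycarbonyl member one of 40.0 kcal/mol; the methoxycarbonyl member's is the lower by 4.1 kcal/mol.

At ωB97M-V/def2-TZVP the barrier is 41.1 kcal/mol for the hydrogen member and 37.3 kcal/mol for the methoxycarbonyl member: the methoxycarbonyl member has the lower barrier, by 3.8 kcal/mol.

Set against M06-2X/def2-TZVP, ωB97M-V/def2-TZVP moves the hydrogen member's barrier by -3.0 kcal/mol and the methoxycarbonyl member's by -2.7 kcal/mol; the gap, the methoxycarbonyl member's barrier less the hydrogen member's, goes from -4.1 kcal/mol to -3.8 kcal/mol: a move of 0.3 kcal/mol.

For the 178 pairs counted in this class, which 132 reactions make up, a gap moves by 0.3 kcal/mol in the median where a barrier moves by 3.0 kcal/mol (sizes alone), and by 0.5 kcal/mol or less in eight pairs of ten; of the 97 pairs whose gap is called at M06-2X/def2-TZVP, the order at ωB97M-V/def2-TZVP is the same in 88, the reverse in none and too close to call in 9; this pair is among those counted.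

If a further pair of this class is in question, the gap at M06-2X/def2-TZVP stands for the gap at ωB97M-V/def2-TZVP, give or take 0.5 kcal/mol in eight cases of ten; a single barrier is another matter: its median move, 3.0 kcal/mol, is at least twice the gap's, 0.3 kcal/mol; the 0.5 kcal/mol comes from the spread of the gaps' moves and says nothing of the error of either level.

For this pair the gap's move is 0.3 kcal/mol: within the 0.5 kcal/mol that covers eight cases of ten; the pair's order holds: the methoxycarbonyl member has the lower barrier at M06-2X/def2-TZVP and at ωB97M-V/def2-TZVP.

How often such an estimate holds was counted on some computed cases of the class; for further cases it may hold less often.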